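Let's begin with what sits on the reacting atoms, and you can read all of it off the reaction as drawn: `CS[CH:6]=[C:7]=O.CS[CH:8]=[C:4]=O>>CS[C@H:6]1[C:7](=O)[C@H:8](SC)[C:4]1=O`. The step drawn here, read from left to right, is a [2+2] cycloaddition of two ketenes to a cyclobutane-1,3-dione.

What do you see to the left of the arrow? Two molecules of one and the same ketene. In the molecule labelled C6 and C7, C6 bears a hydrogen and a methylthio group, with the sulfur attached directly to C6. C7 bears only its oxygen. A double bond joins C6 to C7, and another joins C7 to that oxygen. The other molecule has the same pattern under different labels: C8 bears the hydrogen and the methylthio group, and C4 bears the oxygen.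

Which atoms become joined? Look at the labels to the right of the arrow. C6-C4 forms, linking the sulfur-bearing carbon of one molecule to the oxygen-bearing carbon of the other. C7-C8 forms as well, linking the oxygen-bearing carbon of the first molecule to the sulfur-bearing carbon of the other. And what becomes of the two carbon-carbon double bonds you started with? C6-C7 drops to a single bond, and C8-C4 drops to a single bond.

What is new in the product? It has a four-membered carbon ring, running C6, C7, C8, C4. C7 and C4 are now ring carbonyl carbons, and they are not neighbours, since C6 and C8 stand between them. C6 and C8 are now ring carbons, each bearing its hydrogen and methylthio group, and each is drawn with a defined configuration.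

The geometries come from B3LYP-D3(BJ)/def2-SVP; the barriers, electronic energies in the gas phase, count from the separated molecules. This step's barrier is 19.2 kcal/mol at M06-2X/def2-TZVP and 19.4 kcal/mol at ωB97M-V/def2-TZVP: it moves by +0.2 kcal/mol. In its class, 99 steps computed alike, the same change comes to -0.4 kcal/mol in the median and to between -1.3 kcal/mol and +0.2 kcal/mol in eight of ten: this step lies at the upper edge of that span. Between M06-2X/def2-TZVP and ωB97M-V/def2-TZVP the class's median move is small, -0.4 kcal/mol: on a next step of this class computed alike it is the allowance that counts: 0.9 kcal/mol around the barrier at M06-2X/def2-TZVP with the median added, as in eight of ten or more of these steps. This step's own sum, 18.8 kcal/mol, misses its barrier at ωB97M-V/def2-TZVP by 0.6 kcal/mol: within the allowance.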